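We start with what sits on the reacting atoms, and here is the step: `Cl[C:2]1=[CH:8][CH:9]=[CH:1]C1.O=C1C=C(Br)C(=O)[CH:7]=[CH:3]1>>O=C1C=C(Br)C(=O)[C@@H:7]2[C@:2]3(Cl)C[C@@H:1]([CH:9]=[CH:8]3)[C@H:3]12`. On the five-membered ring, C2 carries the chlorine, C1 carries a hydrogen, and a methylene group links the two. On the six-membered ring, C7 and C3 each carry a hydrogen and each stand next to a carbonyl group, while the bromine sits on the ring's other double bond.

The step drawn here, read from left to right, is a Diels-Alder reaction.

Two new bonds form, C2-C7 and C1-C3. C8-C9 rises to a double bond, while C2-C8, C9-C1 and C7-C3 each drop to a single bond. At the transition state the reacting atoms form a ring of six atoms, on the exo path.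

How high should the climb be? The forecaster reasoned that both ketone groups would pull electron density out of the C3-C7 double bond. The bromine should add a further inductive pull. The forecaster judged the five-membered ring a good diene because its termini would be held in the cis arrangement. The chlorine on C2 should slightly weaken its donor character. The forecaster concluded that the two partners would be well matched. For the overall energy, the forecaster reasoned that two pi bonds would be traded for two sigma bonds. The forecaster thought that lost conjugation in the quinone ring would trim that gain.

One convention for the board: unless the sentence names something else, read every energy as electronic energy at ωB97M-V/def2-TZVP on geometries from B3LYP-D3(BJ)/def2-SVP in the gas phase and every barrier as measured from the separated molecules. For the saddle point, the calculation finds a barrier of 12.2 kcal/mol at ωB97M-V/def2-TZVP//B3LYP-D3(BJ)/def2-SVP in the gas phase, in electronic energy, above the separated molecules. On that height, the blind forecast of 13.0 kcal/mol for the barrier in electronic energy above the separated molecules at ωB97M-V/def2-TZVP//B3LYP-D3(BJ)/def2-SVP in the gas phase proved 0.8 kcal/mol too high, which counts as a hit.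

Now we walk through the kinds of energy at this one saddle point. Bringing in vibrations at their lowest level, we write a barrier of 13.8 kcal/mol at ωB97M-V/def2-TZVP//B3LYP-D3(BJ)/def2-SVP in the gas phase, in electronic energy with zero-point energy, above the separated molecules. Enthalpy brings a barrier of 13.2 kcal/mol at ωB97M-V/def2-TZVP//B3LYP-D3(BJ)/def2-SVP in the gas phase, in enthalpy, above the separated molecules. Free energy then gives a barrier of 27.7 kcal/mol at ωB97M-V/def2-TZVP//B3LYP-D3(BJ)/def2-SVP in the gas phase, in free energy (harmonic, 1 atm), above the separated molecules.

The treatment of low modes after Grimme places each vibration's entropy between that of a harmonic oscillator and that of a free rotor, the softer the vibration the closer to the rotor, while zero-point energy and enthalpy stay harmonic. With that treatment we have a barrier of 28.4 kcal/mol at ωB97M-V/def2-TZVP//B3LYP-D3(BJ)/def2-SVP in the gas phase, in free energy (low modes after Grimme, 1 atm), above the separated molecules.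

Next we change the standard state. The harmonic treatment now stands at a barrier of 25.8 kcal/mol at ωB97M-V/def2-TZVP//B3LYP-D3(BJ)/def2-SVP in the gas phase, in free energy (harmonic, 1 M), above the separated molecules. The Grimme treatment stands at a barrier of 26.5 kcal/mol at ωB97M-V/def2-TZVP//B3LYP-D3(BJ)/def2-SVP in the gas phase, in free energy (low modes after Grimme, 1 M), above the separated molecules.

Now we move the zero itself, to the complex that the two molecules form. From there the calculation has a barrier of 19.7 kcal/mol at ωB97M-V/def2-TZVP//B3LYP-D3(BJ)/def2-SVP in the gas phase, in electronic energy, above the complex of the two partners. The same saddle point also carries a barrier of 22.1 kcal/mol at ωB97M-V/def2-TZVP//B3LYP-D3(BJ)/def2-SVP in the gas phase, in free energy (harmonic, 1 M), above the complex of the two partners. As for the distance between the two zeros, counted from the complex of the two partners the barrier in electronic energy at B3LYP-D3(BJ)/def2-SVP in the gas phase is 11.3 kcal/mol higher than counted from the separated molecules. The depth of the complex is no sharp number here: in a double-zeta basis close partners borrow each other's basis functions, and that lowers both the complex and the transition state by a few kcal/mol against the separated molecules.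

Where does the step lead? The path ends with a -19.2 kcal/mol reaction energy at ωB97M-V/def2-TZVP//B3LYP-D3(BJ)/def2-SVP in the gas phase, in electronic energy, between the minima at the two ends of the path. We also note a -12.0 kcal/mol reaction energy at B3LYP-D3(BJ)/def2-SVP in the gas phase, in electronic energy, between the minima at the two ends of the path. We then write a -26.7 kcal/mol reaction energy at ωB97M-V/def2-TZVP//B3LYP-D3(BJ)/def2-SVP in the gas phase, in electronic energy, between the separate, relaxed molecules of the two sides. The blind forecast of -31.0 kcal/mol for the reaction energy in electronic energy between the separate, relaxed molecules of the two sides at ωB97M-V/def2-TZVP//B3LYP-D3(BJ)/def2-SVP in the gas phase proved 4.3 kcal/mol too low.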